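Which bond forms in this step, and which one breaks? Here is the step:

`[Pd+:4]([c:3]1c(OCC)cc(N2CC(n3c4c([nH]c3=O)cccc4)C2)nc1)(<-[OH:1][B-:6]1(OCCO1)[c:5]1ccc(cc1)F)<-[P:2](C(C)(C)C)(C)C(C)(C)C>>[Pd:4](<-[OH:1][B:6]1OCCO1)(<-[P:2](C(C)(C)C)(C)C(C)(C)C)([c:3]1cnc(cc1OCC)N1CC(C1)n1c(=O)[nH]c2c1cccc2)[c:5]1ccc(F)cc1`

Pd4-C5 forms and C5-B6 breaks. The drawing shows a transmetalation from boron to palladium. Pd4 carries a positive charge and holds C3 of a pyridine ring, P2, and O1 of a hydroxy group. P2 belongs to di-tert-butylmethylphosphine. B6 carries a negative charge and holds O1, the two oxygens of a five-membered glycol ring, and the fluorophenyl ring through C5. At the start C5 is bound to B6 and already reaches the fourth site on Pd4. The geometries and energies were obtained with OrbMol v2, which is a neural network potential.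

The forecaster, working from the drawing alone, took the start for a pre-organised, bridged complex, with the ring of Pd4, O1, B6 and C5 already closed and no ligand needing to leave. The step therefore looked like an intramolecular electrophilic attack of the cationic metal on the ipso carbon C5, with B6 relaxing from tetrahedral to trigonal. The forecaster reasoned that the glycol oxygens would donate into B6 as it changed shape, helping to release the aryl group, while the para fluorine would only weaken C5 a little as a nucleophile. The phosphine was judged to hold the contact between Pd4 and C5 long at the start, and the electron-rich pyridyl group to make the metal a little less electrophilic, yet the positive charge in the gas phase still seemed to drive the transfer. With no bond lost without compensation, the forecaster took the strained four-membered ring as the main cost and settled on a modest barrier. The saddle point was pictured as fairly early to central, with C5 almost bonded to Pd4 and C5-B6 clearly stretched.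

Now the calculation speaks, bond lengths first. The potential approximates ωB97M-V with def2-TZVPD. Pd4-C5 moves from 2.35 Å in the starting form to 2.15 Å at the top of the barrier and to 2.04 Å in the final form. For the forming bond at the transition state the forecast came to 2.22 Å, 0.07 Å too long. In the starting form C5-B6 is 1.64 Å, at the top of the barrier 2.00 Å. On the breaking bond at the saddle point the forecaster named 1.90 Å, which is 0.10 Å too short. B6-O1 goes from 1.55 Å in the starting form to 1.46 Å at the top of the barrier and to 1.39 Å in the final form. The total of the angles between the oxygens at B6 goes from 325° in the starting form to 341° at the top of the barrier and to 360° in the final form. Pd4-P2 goes from 2.26 Å in the starting form to 2.31 Å at the top of the barrier and to 2.38 Å in the final form. At the top of the barrier C5 stands opposite P2, and O1 opposite C3. At the top of the barrier the angle P2-Pd4-C5 is 178°, in the final form 174°.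

The energies come last. Numbers mean gas-phase electronic energy, counted from the first minimum. The step takes a climb of 12.1 kcal/mol to the saddle point. The barrier is that of a single starting conformer. The guess for the barrier, 11.0 kcal/mol, came out 1.1 kcal/mol too low. The end minus the start is 0.0 kcal/mol, too little to call one the lower. This is one step of the cycle, from a complex taken as already formed.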